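`Br[C:5]#[N+:2][O-:9].C/[CH:8]=[CH:3]\c1cc(F)cc(F)c1`

Question: for the step below, how high is the barrier at each level of theory, and how far does each level stand from the level of the geometry?

Bromine sits on C5, which is triply bonded to N2. N2 in turn bears O9, with a formal positive charge on N2 and a formal negative charge on O9. In the other reactant, C3 and C8 are joined by a double bond; C8 carries a methyl group, and C3 carries a phenyl ring with two fluorine atoms. The step as drawn is `Br[C:5]#[N+:2][O-:9].C/[CH:8]=[CH:3]\c1cc(F)cc(F)c1>>C[C@@H:8]1[O:9][N:2]=[C:5](Br)[C@@H:3]1c1cc(F)cc(F)c1`. Two bonds form, C5-C3 and O9-C8, and C3-C8 drops to a single bond. C5-N2 is drawn triple on the left and double on the right. The product holds a ring of five atoms: C8, O9, N2, C5 and C3. The step drawn here, read from left to right, is a 1,3-dipolar cycloaddition of a nitrile oxide to an alkene.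

The saddle point and the minima on both sides were optimised at B3LYP-D3(BJ)/def2-SVP, and every other level is a single point on those geometries. How high is the barrier at each level? And how large is the reaction energy? For the energies, unless something else is named, barriers are counted from the separated molecules and given in electronic energy, in the gas phase, at B3LYP-D3(BJ)/def2-SVP.

The reference for this saddle point is a barrier that comes to 5.1 kcal/mol above the separated molecules, in electronic energy at B3LYP-D3(BJ)/def2-SVP in the gas phase. The single points open with a barrier that comes to 14.0 kcal/mol above the separated molecules, in electronic energy at B3LYP/def2-SVP//B3LYP-D3(BJ)/def2-SVP in the gas phase. Next comes a barrier that comes to 9.2 kcal/mol above the separated molecules, in electronic energy at M06-2X/6-31G(d)//B3LYP-D3(BJ)/def2-SVP in the gas phase. The calculation then has a barrier that comes to 13.6 kcal/mol above the separated molecules, in electronic energy at M06-2X/def2-TZVP//B3LYP-D3(BJ)/def2-SVP in the gas phase. After that stands a barrier that comes to 9.9 kcal/mol above the separated molecules, in electronic energy at ωB97M-V/def2-TZVP//B3LYP-D3(BJ)/def2-SVP in the gas phase. The list closes with a barrier that comes to 12.3 kcal/mol above the separated molecules, in electronic energy at ωB97X-D/def2-TZVP//B3LYP-D3(BJ)/def2-SVP in the gas phase.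

Now the energy of the whole step, from the two reactants to the product. The reference here is a reaction energy that comes to -50.7 kcal/mol between the separate, relaxed molecules of the two sides, in electronic energy at B3LYP-D3(BJ)/def2-SVP in the gas phase. The single points open with a reaction energy that comes to -42.5 kcal/mol between the separate, relaxed molecules of the two sides, in electronic energy at B3LYP/def2-SVP//B3LYP-D3(BJ)/def2-SVP in the gas phase. Next comes a reaction energy that comes to -62.4 kcal/mol between the separate, relaxed molecules of the two sides, in electronic energy at M06-2X/6-31G(d)//B3LYP-D3(BJ)/def2-SVP in the gas phase. The step then has a reaction energy that comes to -54.0 kcal/mol between the separate, relaxed molecules of the two sides, in electronic energy at M06-2X/def2-TZVP//B3LYP-D3(BJ)/def2-SVP in the gas phase. After that stands a reaction energy that comes to -58.8 kcal/mol between the separate, relaxed molecules of the two sides, in electronic energy at ωB97M-V/def2-TZVP//B3LYP-D3(BJ)/def2-SVP in the gas phase. The list closes with a reaction energy that comes to -53.4 kcal/mol between the separate, relaxed molecules of the two sides, in electronic energy at ωB97X-D/def2-TZVP//B3LYP-D3(BJ)/def2-SVP in the gas phase.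

What remains is the distance of each single point from the reference barrier, taken in the same sequence. Set against B3LYP-D3(BJ)/def2-SVP, B3LYP/def2-SVP//B3LYP-D3(BJ)/def2-SVP raises the barrier, counted from the separated molecules, by 8.9 kcal/mol; both barriers are in electronic energy in the gas phase. Next, set against B3LYP-D3(BJ)/def2-SVP, M06-2X/6-31G(d)//B3LYP-D3(BJ)/def2-SVP raises the barrier, counted from the separated molecules, by 4.1 kcal/mol; both barriers are in electronic energy in the gas phase. Then, set against B3LYP-D3(BJ)/def2-SVP, M06-2X/def2-TZVP//B3LYP-D3(BJ)/def2-SVP raises the barrier, counted from the separated molecules, by 8.5 kcal/mol; both barriers are in electronic energy in the gas phase. Further, set against B3LYP-D3(BJ)/def2-SVP, ωB97M-V/def2-TZVP//B3LYP-D3(BJ)/def2-SVP raises the barrier, counted from the separated molecules, by 4.8 kcal/mol; both barriers are in electronic energy in the gas phase. Finally, set against B3LYP-D3(BJ)/def2-SVP, ωB97X-D/def2-TZVP//B3LYP-D3(BJ)/def2-SVP raises the barrier, counted from the separated molecules, by 7.2 kcal/mol; both barriers are in electronic energy in the gas phase.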